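The question: in `COC(=O)C[C:8]#[N+:3][S-:5].CS/[CH:6]=[CH:7]/C>>COC(=O)C[C:8]1=[N:3][S:5][C@@H:6](SC)[C@@H:7]1C`, which bonds are new, which are gone, and how does this step stand in its class?

In `COC(=O)C[C:8]#[N+:3][S-:5]`, C8 carries a methylene group bonded to a methyl ester group, and it is joined by a triple bond to N3, which has a formal positive charge and is bonded to the terminal S5, which has a formal negative charge. In `C/[CH:7]=[CH:6]/SC`, the double bond between C6 and C7 is drawn trans; C6 bears a hydrogen and a methylsulfanyl group, and C7 bears a hydrogen and a methyl group. As drawn, from left to right, this step is a 1,3-dipolar cycloaddition of a nitrile sulfide to an alkene.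

The one product, `COC(=O)C[C:8]1=[N:3][S:5][C@@H:6](SC)[C@@H:7]1C`, has a five-membered ring of C8, N3, S5, C6 and C7. Two bonds are new there, each running from an end of the unit of C8, N3 and S5 to a carbon of the former double bond: C8-C7 and S5-C6. No bond is drawn as broken. C8-N3 drops to a double bond, and C7-C6 drops to a single bond. N3 and S5 carry no formal charge in the product. C6 is now bonded to two sulfur atoms, S5 in the ring and the sulfur of the methylsulfanyl group outside it. C6 and C7 are both drawn as stereocentres.

Reaction energies are differences between the separate, relaxed molecules of the two sides; the geometries come from B3LYP-D3(BJ)/def2-SVP and stay the same at both levels; electronic energies in the gas phase are used throughout. This step's reaction energy reads -49.7 kcal/mol at B3LYP-D3(BJ)/def2-SVP and -55.8 kcal/mol at ωB97M-V/def2-TZVP; the shift is -6.1 kcal/mol. For this class (792 counted steps), shifts run from -9.4 kcal/mol to -6.3 kcal/mol in eight cases of ten, with a median of -7.6 kcal/mol; this step, one of those counted, lies over that span. For a further step of this class, take 7.6 kcal/mol off the value at B3LYP-D3(BJ)/def2-SVP, and the result estimates its reaction energy at ωB97M-V/def2-TZVP, with a margin of 1.8 kcal/mol (how far the span above reaches from its median); the margin is on the shift between the two levels alone, not on how accurate either level is. For this step the rule yields -49.7 kcal/mol less 7.6 kcal/mol, that is -57.3 kcal/mol; the calculation at ωB97M-V/def2-TZVP has -55.8 kcal/mol, 1.5 kcal/mol away, inside the margin; a step beyond the span's end nearer the median can still lie inside the margin, which is the span's longer side.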